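In the starting structure `C[Se@@:5](=[O:9])[C:1]1([CH:10]2CCCC2)CCC1`, selenium Se5 carries a methyl group and the oxygen O9, drawn with a double bond, and its third bond runs to C1. C1 is a ring carbon of a cyclobutane and bears no hydrogen: its four bonds go to Se5, to two ring methylene carbons and to C10 of a cyclopentyl ring. C10 is a methine carbon and holds a single hydrogen, H10. The same molecule, drawn as its mirror image (either enantiomer can take either of the paths below) and labelled for a ring hydrogen, reads `C[Se@:5](=[O:9])[C:1]1(C2CCCC2)CC[CH2:8]1`, where C8 is one of the two methylene neighbours of C1 and H8 is one of its two hydrogens. Next to the carbon that holds selenium there are thus two kinds of hydrogen-bearing carbon, one outside the four-membered ring and one inside it. In either case O9 is the atom that takes up the hydrogen, and C1-Se5 is a bond that breaks.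

The methine hydrogen path is drawn as `C[Se@@:5](=[O:9])[C:1]1([CH:10]2CCCC2)CCC1>>C[Se:5][OH:9].C1C[C:1](=[C:10]2CCCC2)C1`. Here H10-O9 forms, H10-C10 and C1-Se5 break, C10-C1 rises to a double bond, and Se5-O9 drops to a single bond. The products are `C[Se]O` and `C1CCC(=C2CCC2)C1`, with the new double bond joining the two rings. The methylene hydrogen path is drawn as `C[Se@:5](=[O:9])[C:1]1(C2CCCC2)CC[CH2:8]1>>C[Se:5][OH:9].C1CCC([C:1]2=[CH:8]CC2)C1`. Here H8-O9 forms, H8-C8 and C1-Se5 break, C8-C1 rises to a double bond, and Se5-O9 drops to a single bond. The selenium product again is `C[Se]O`, and the alkene is `[CH:8]1=[C:1](C2CCCC2)CC1`, a cyclobutene with the cyclopentyl ring on C1.

The forecaster reasoned that a double bond inside the four-membered ring would force the ring carbons toward planarity. It reasoned that this burden would already be felt at the transition state. The forecaster thought that the tertiary carbon C10 would hand over its hydrogen more willingly than the secondary carbon C8. It expected free rotation about the bond from C1 to C10 to bring H10 into line with the selenium-oxygen unit at small cost. The forecaster expected that the methine hydrogen path would have the lower barrier by a clear margin.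

Energies are given in electronic energy at ωB97M-V/def2-TZVP//B3LYP-D3(BJ)/def2-SVP in the gas phase and a barrier is counted from the reactant at its lowest located minimum, unless something else is named. The blind forecast that the methine hydrogen path would have the lower barrier does not hold: the barrier in electronic energy above the reactant at its lowest located minimum at ωB97M-V/def2-TZVP//B3LYP-D3(BJ)/def2-SVP in the gas phase on the methine hydrogen path, 27.9 kcal/mol, and that on the methylene hydrogen path, 28.0 kcal/mol, are about the same.

The structures at the two saddle points come next, and by bond order is meant the Wiberg bond order in the IAO basis, at B3LYP-D3(BJ)/def2-SVP. With H10 in transit between C10 and O9, the optimised structure has H10-O9 at 1.35 Å and H10-C10 at 1.26 Å and C1-Se5 at 2.55 Å at the transition state of the methine hydrogen path. H10-O9 has made 42% of its change in bond order, and H10-C10 has made 43% of its change in bond order. Comparing the two bonds to this hydrogen, H10-C10 and H10-O9 are about equally far along at the transition state of the methine hydrogen path.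

The ring hydrogen H8 sits between C8 and O9 in the corresponding structure, with H8-O9 at 1.30 Å and H8-C8 at 1.31 Å and C1-Se5 at 2.56 Å at the transition state of the methylene hydrogen path. H8-O9 has made 46% of its change in bond order, and H8-C8 has made 48% of its change in bond order. The three drawn bonds of this path can be compared in pairs: at the transition state of the methylene hydrogen path, H8-C8 and H8-O9 are about equally far along, and at the transition state of the methylene hydrogen path, C1-Se5 and H8-C8 are about equally far along.

Placing each saddle point on its own path, the transition state is central in both paths. For the bond to selenium, the two paths are about the same in the C1-Se5 distance and the share of its change in bond order that C1-Se5 has made, all at the transition state.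

Set side by side, the barrier in electronic energy above the reactant at its lowest located minimum at ωB97M-V/def2-TZVP//B3LYP-D3(BJ)/def2-SVP in the gas phase of the methylene hydrogen path and that of the methine hydrogen path lie 0.1 kcal/mol apart, which counts as about the same. The methine hydrogen path and the methylene hydrogen path lie too close to name a winner.

The two alkenes are where the paths part: the reaction energy in electronic energy between the separate, relaxed molecules of the two sides at ωB97M-V/def2-TZVP//B3LYP-D3(BJ)/def2-SVP in the gas phase on the methine hydrogen path, 2.4 kcal/mol, is lower than that on the methylene hydrogen path, 7.0 kcal/mol. A second pair of barriers stands beside the first: the barrier in electronic energy above the reactant at its lowest located minimum at B3LYP-D3(BJ)/def2-SVP in the gas phase on the methine hydrogen path, 19.5 kcal/mol, and that on the methylene hydrogen path, 20.2 kcal/mol, are about the same.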